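The forecaster could see the two drawn structures, the list of bonds that change, and the method to be used; it could see no energy, no length and no bond order from the calculation. The reactant `C[C:7](=O)[N:6](C)C[C:9](N)=[O:5]` carries two amide groups. N6 bears a methyl group, the acetyl carbon C7 and a methylene group, and that methylene group leads on to C9, the carbonyl carbon of the primary amide, whose oxygen is O5. In the product `C[C:7](=O)[O:5][C:9]1(N)C[N:6]1C` the acetyl group sits on O5. N6, the methylene carbon and C9 make up a ring of three atoms, and C9 carries both the amino group and the acetoxy group. Three bonds are redrawn: N6-C9 forms, C7-O5 forms, and N6-C7 breaks. The reacting atoms N6, C7, O5 and C9 close a ring of four atoms at the transition state.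

From these structures the forecaster reasoned toward the barrier. It argued that N6 should be a poor leaving group from an acyl carbon, since its lone pair was thought to be shared with the acetyl carbonyl group. The forecaster judged O5 to be only a weak nucleophile. It also expected a cost from closing a ring of three atoms and from turning C9 from planar to tetrahedral. The forecaster concluded that the barrier should be high. The forecaster reasoned that two amides would be traded for an ester and a small ring, so the product should lie above the reactant. It inferred that the transition state should therefore come late and look like the product. In such a transition state the forecaster pictured C7-O5 as already fairly short, and it pictured N6-C7 as well stretched.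

The geometry comes before the energy. The calculation gives for the saddle point N6-C9 at 1.71 Å and C7-O5 at 1.61 Å and N6-C7 at 1.79 Å at the transition state, with a single imaginary frequency of 500i cm-1. For reference, the calculation gives an N6-C7 distance of 1.39 Å at the reactant end of the path, and for the new ester bond a C7-O5 distance of 1.35 Å at the product end of the path. On how far the bonds have changed, the bond orders are of Wiberg's kind, in the IAO basis and the charges are IAO charges, at B3LYP-D3(BJ)/def2-SVP. The calculation finds that on average the three forming and breaking bonds stand at 57% of their change in bond order at the transition state. Along the whole course, along the path the bonds change in one stage. For the energies, energies are given in electronic energy at ωB97M-V/def2-TZVP//B3LYP-D3(BJ)/def2-SVP in the gas phase, unless something else is named, and a barrier is counted from the minimum at the reactant end of the path. The calculation gives a 68.5 kcal/mol barrier in electronic energy above the minimum at the reactant end of the path at ωB97M-V/def2-TZVP//B3LYP-D3(BJ)/def2-SVP in the gas phase. The product end is reached with a reaction energy of 35.7 kcal/mol in electronic energy between the minima at the two ends of the path at ωB97M-V/def2-TZVP//B3LYP-D3(BJ)/def2-SVP in the gas phase.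

The items of the forecast can now be taken one at a time. On the barrier: the blind forecast of 55.0 kcal/mol for the barrier in electronic energy above the minimum at the reactant end of the path at ωB97M-V/def2-TZVP//B3LYP-D3(BJ)/def2-SVP in the gas phase came out 13.5 kcal/mol too low. On the position of the transition state: the blind forecast that the transition state would be late does not hold: this is a central transition state. On the forming bond to oxygen: the blind forecast of 1.75 Å for C7-O5 at the transition state came out 0.14 Å too long, which counts as a hit. On the breaking bond to nitrogen: the forecast of 1.98 Å for N6-C7 came out 0.19 Å too long.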